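`C[C@@H:1]1[S:5][CH:7]=[C:3]1c1ccoc1>>C/[CH:1]=[C:3](\c1ccoc1)[CH:7]=[S:5]`

`C[C@H:1]1[S:5][CH:7]=[C:3]1c1ccco1>>C/[CH:1]=[C:3](\c1ccco1)[CH:7]=[S:5]`

Read from left to right, both reactions drawn here are of one class: each is a four-electron ring opening of a 2H-thiete.

What stays the same in the 3-furyl member and the 2-furyl member is the ring and all that happens to it. Each reactant holds a four-membered ring of one sulfur atom and three carbon atoms, with a furan ring attached as a substituent. S5 is bonded to C1 and C7; C7 bears one hydrogen and is double-bonded to C3; C1 bears a methyl group and one hydrogen. In both reactions S5-C1 breaks, and no new bond forms between separate atoms. In the same step C7-C3 drops to a single bond, while C3-C1 and S5-C7 each rise to a double bond. The one group that differs is the furyl group on C3. C3 neither gains nor loses a bonded neighbour, and it stands next to C1, one end of the breaking bond. In the 3-furyl member the furan ring is joined to C3 through a carbon one atom removed from the furan oxygen; in the 2-furyl member it is joined through the carbon bonded directly to that oxygen. Each product is an open chain: C1, with its methyl group, is double-bonded to C3, C3 carries the furyl group and C7, and C7 is double-bonded to S5 as a thioaldehyde end.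

Two barriers that lie 1.0 kcal/mol or less apart count as too close to call; the two barriers have the same kind of zero: the reactant at its lowest located minimum; electronic energy and the gas phase apply to every barrier here; no structure is optimised anew for either level: the geometries are those of B3LYP-D3(BJ)/def2-SVP. At B3LYP/def2-SVP one finds a barrier of 22.8 kcal/mol for the 3-furyl member and of 21.7 kcal/mol for the 2-furyl member, a gap of 1.1 kcal/mol with the 2-furyl member as the lower. At B3LYP-D3(BJ)/def2-SVP the calculation gives 22.7 kcal/mol for the 3-furyl member and 21.7 kcal/mol for the 2-furyl member, a gap of 1.0 kcal/mol: too close to call. With the change of level the 3-furyl member's barrier moves by -0.1 kcal/mol and the 2-furyl member's by 0.0 kcal/mol; the 2-furyl member's barrier less the 3-furyl member's makes a gap of -1.1 kcal/mol before the change and of -1.0 kcal/mol after, a move of 0.1 kcal/mol. For the 54 pairs counted in this class, which 45 reactions make up, barriers move by 0.5 kcal/mol in the median, gaps by 0.2 kcal/mol, each taken without its sign; in eight of ten pairs the gap moves by 0.6 kcal/mol at most; counted over the 38 pairs whose gap is called at B3LYP/def2-SVP: the same order at B3LYP-D3(BJ)/def2-SVP in 37, the other order in none, too close to call in 1; the count takes in this pair too. Should a further pair of this class come up, the gap at B3LYP-D3(BJ)/def2-SVP is estimated as the gap at B3LYP/def2-SVP, plus or minus 0.6 kcal/mol in eight cases of ten; the barriers themselves move at least twice as far: 0.5 kcal/mol in the median against 0.2 kcal/mol; these numbers are on the change of level alone, not on how true either level is. This pair's own move of the gap, 0.1 kcal/mol, lies within the 0.6 kcal/mol that covers eight cases of ten; the pair's order, called at B3LYP/def2-SVP, comes too close to call at B3LYP-D3(BJ)/def2-SVP.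

How often such an estimate holds was counted on some computed cases of the class; for further cases it may hold less often.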